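The bonds to make and break can be read by their atom labels from this reaction: `C[C@H:9](C=O)[CH2:4][N+:8](C)(C)[O-:7]>>C[C:9](C=O)=[CH2:4].C[N:8](C)[OH:7]`. As drawn, from left to right, this step is a Cope elimination. H9-O7 forms, H9-C9 breaks and C4-N8 breaks. The starting material is an amine oxide: N8 carries the formal plus charge, two methyl groups and the methylene carbon C4, while O7 carries the formal minus charge. C4 is joined to the stereocentre C9, which also holds H9, a methyl group and a formyl group. H9 passes from C9 to O7, and C9-C4 rises to a double bond. One product is the unsaturated aldehyde `[CH2:4]=[C:9](C)C=O`, in which C9 is no longer a stereocentre and C4 is a methylene end. The other is the neutral hydroxylamine `CN(C)O`, and both formal charges are gone. The zero of every barrier is the reactant at its lowest located minimum; the structures are the gas-phase ones throughout, and a solvent model is laid on them in single-point calculations; all barriers rest on electronic energies from B3LYP-D3(BJ)/def2-SVP. In a conductor-like polarizable continuum model of acetonitrile this step's barrier is 10.8 kcal/mol; in the SMD (solvation model based on density) continuum model of acetonitrile it is 10.4 kcal/mol; that makes a shift of -0.4 kcal/mol. Looking at all 64 counted steps of this class, a median shift of -1.2 kcal/mol is found, and a span of -1.6 kcal/mol to -0.8 kcal/mol for eight of ten; this step is one of the counted; it lies above that span. With a further step of the class in view, the barrier in the conductor-like model of acetonitrile less 1.2 kcal/mol serves as the estimate of the one in the SMD model of acetonitrile; that estimate has a margin of 0.4 kcal/mol, the span's greatest distance from the median; that margin is on the change of model alone. With this step's own numbers the rule reads 10.8 kcal/mol less 1.2 kcal/mol, or 9.6 kcal/mol, while the SMD model of acetonitrile gives 10.4 kcal/mol, and that leaves 0.8 kcal/mol, outside the margin; had nothing been taken off, only 0.4 kcal/mol would lie between the two: this step is served better without the rule.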